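Which bonds form and break in `COC[C@@H:8](C)[CH2:5][N+:3](C)(C)[O-:7]>>COC[C:8](C)=[CH2:5].C[N:3](C)[OH:7]`, and what does the calculation give for its two sides?

The reactant `COC[C@@H:8](C)[CH2:5][N+:3](C)(C)[O-:7]` is an amine oxide whose nitrogen N3 carries a formal positive charge and whose oxygen O7 carries a formal negative charge. The methylene carbon C5 stands on N3, and C5 is joined to the branching carbon C8, which bears the hydrogen H8, a methyl group and a methoxymethyl group. The two products are the alkene `C=C(C)COC` and the hydroxylamine `CN(C)O`.

As drawn, from left to right, this step is a Cope elimination.

On the product side the bond H8-O7 is new: the hydrogen that stood on C8 is now the hydroxyl hydrogen of the hydroxylamine. Two bonds are gone. H8-C8 breaks, and C5-N3 breaks, which separates the carbon skeleton from the nitrogen fragment. The two bonds that break lie on neighbouring carbons, C8 and C5. C8-C5 rises to a double bond, with C5 as the methylene end of the alkene. The formal charges on N3 and O7 are absent from the product side, where both molecules are drawn without any charge. C8 is a stereocentre in the reactant as drawn, with four different groups on it, and in the alkene it carries no stereo mark.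

The class is one in which one molecule becomes two; the geometries, the harmonic frequencies and the energies all come from one level, B3LYP-D3(BJ)/def2-SVP in the gas phase; each reaction energy is the difference between the separate, relaxed molecules of the two sides: what the product side has, less what the reactant side has; free energies are for ideal gases at 298.15 K, each species at 1 atm. This step's reaction energy is 6.1 kcal/mol in electronic energy and -11.3 kcal/mol in free energy: a correction of -17.4 kcal/mol. One molecule ends as two, so vibration has turned into free motion: the entropy term alone comes to -14.1 kcal/mol; the rest of the correction, -3.3 kcal/mol, is zero-point energy and thermal enthalpy. For the 8,144 computed steps of whatever class in which one molecule becomes two, the largest with 24 non-hydrogen atoms, the correction has a median of -15.1 kcal/mol, and four in five lie between -17.1 kcal/mol and -13.3 kcal/mol; for a similar step of a class not counted here: take 15.1 kcal/mol off its electronic reaction energy; margin 2.0 kcal/mol. That margin comes from the steps counted, most of which lose a small molecule, and does not hold for every class: many steps that split a molecule take off about 18 kcal/mol. Narrowed to this class (66 counted steps) the median correction is -17.1 kcal/mol and four in five fall between -18.4 kcal/mol and -16.2 kcal/mol; this step's own correction lies inside that range. With the class known, take 17.1 kcal/mol off a further step's electronic reaction energy to get the one in free energy, with a margin of 1.3 kcal/mol (how far that range reaches from its median); such a margin covers the correction alone and says nothing of how accurate either reaction energy is. On this step, by the count of molecules alone, 6.1 kcal/mol less 15.1 kcal/mol gives -9.0 kcal/mol, 2.3 kcal/mol from the computed -11.3 kcal/mol: outside the count's margin of 2.0 kcal/mol. The class's rule yields 6.1 kcal/mol less 17.1 kcal/mol, that is -11.0 kcal/mol, and leaves 0.3 kcal/mol to the computed -11.3 kcal/mol: inside the class's margin of 1.3 kcal/mol; here the class's rule comes nearer.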